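`C[C:3]([CH3:7])=[CH:2]/[C:6](C)=[N:1]/c1ccc(C#N)cc1`

Notes for later. The bonds to make and break are H7-N1 and H7-C7, read off this drawing: `C[C:3]([CH3:7])=[CH:2]/[C:6](C)=[N:1]/c1ccc(C#N)cc1>>C[C:3](=[CH2:7])/[CH:2]=[C:6](/C)[NH:1]c1ccc(C#N)cc1`. The step drawn here, read from left to right, is a [1,5] sigmatropic shift of hydrogen from a methyl group, cis to the imine carbon and facing the lone pair of nitrogen, to the nitrogen of a 1-azadiene, giving a dienamine.

Left side, atom by atom. N1 carries a para-cyanophenyl ring and is doubly bonded to C6, which makes the molecule an imine. C6 bears a methyl group and is singly bonded to C2. C2 carries one hydrogen and is doubly bonded to C3. C3 bears two methyl groups: an unlabelled one and C7, which holds H7 and two other hydrogens. N1 has no hydrogen on this side.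

Now the changes. H7 passes from C7 to N1: H7-N1 is the new bond and H7-C7 is gone. C7-C3 rises to a double bond. C3-C2 drops to a single bond. C2-C6 rises to a double bond. C6-N1 drops to a single bond.

Right side, the dienamine. N1 has three single bonds, to the former H7, to C6 and to the para-cyanophenyl ring. C6 is an alkene carbon bearing N1 and a methyl group. C7 is a methylene end with two hydrogens, and C3 holds C7, C2 and the unlabelled methyl group. The carbon chain reads C7, C3, C2, C6, with its double bonds at the two ends and a single bond in the middle.

The geometries come from B3LYP-D3(BJ)/def2-SVP and stay the same at both levels; a reaction energy is the difference between the reactant and the product, each at its lowest located minimum; electronic energies in the gas phase are used throughout. From M06-2X/def2-TZVP to ωB97M-V/def2-TZVP this step's reaction energy goes from 3.6 kcal/mol to 5.3 kcal/mol: a shift of +1.7 kcal/mol. Within the class, over 193 counted steps, shifts run from +0.6 kcal/mol to +1.5 kcal/mol in eight cases of ten, with a median of +1.1 kcal/mol; this step, one of those counted, lies over that span. As to a further step of the class, the class's rule gives that step's reaction energy at ωB97M-V/def2-TZVP as the one at M06-2X/def2-TZVP plus 1.1 kcal/mol, with a margin of 0.5 kcal/mol (how far that span reaches from its median); what the margin covers is the shift's spread among the counted steps, not the error of either level. Applied to this step, the rule turns 3.6 kcal/mol into 4.7 kcal/mol (plus 1.1 kcal/mol); at ωB97M-V/def2-TZVP the calculation gives 5.3 kcal/mol; the difference, 0.6 kcal/mol, is outside the margin; the rule aside, 1.7 kcal/mol separates the value at M06-2X/def2-TZVP from the value at ωB97M-V/def2-TZVP.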